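`O=[S:3]1(=O)[CH2:9][CH:6]=[C:7](C2CC2)[CH2:4]1`

C9-S3 and C4-S3 have to break; both are bonds to the same sulfur, S3. No bond forms between atoms that start apart. C9-C6 rises to a double bond, C7-C4 rises to a double bond, and C6-C7 drops to a single bond. Five bonds thus take part, all of them in one ring.

What is that ring? The reactant `O=S1(=O)CC=C(C2CC2)C1` is a five-membered ring of one sulfur and four carbons, and the sulfur carries two oxygens. With its labels the same molecule is `O=[S:3]1(=O)[CH2:9][CH:6]=[C:7](C2CC2)[CH2:4]1`. S3 is bonded to C9 and C4. C9 is bonded to C6, C6 to C7 and C7 to C4. The ring's one carbon-carbon double bond joins C6 and C7, and C7 bears the cyclopropyl group. C9 and C4 are the two methylene carbons of the ring, one on each side of the sulfur.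

What comes out? S3 departs with its two oxygens as sulfur dioxide, `O=S=O`. The four ring carbons stay linked in the chain C4, C7, C6, C9, now open at both ends, and make up the diene `[CH2:9]=[CH:6][C:7](=[CH2:4])C1CC1`. Its two double bonds are C7-C4 and C9-C6, with the single bond C6-C7 between them. The cyclopropyl group stands on C7 in the product as well, and none of its bonds changes.

Two conventions come in here. By bond order is meant the Wiberg bond order in the IAO basis, by charge the IAO charge. What follows is electronic energy at B3LYP-D3(BJ)/def2-SVP in the gas phase wherever nothing else is named, with each barrier counted from the minimum at the reactant end of the path. How long are the two carbon-sulfur bonds, and what bond order do they carry, at the start of the stretch in which the bonds change? The sulfur and its two carbon neighbours give the view: at 3% of the stretch of the path in which the bonds change the electronic energy at B3LYP-D3(BJ)/def2-SVP in the gas phase is 4.8 kcal/mol above the minimum at the reactant end of the path, with C9-S3 at 1.91 Å (bond order 0.69), C4-S3 at 1.86 Å (0.72).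

How high is the pass that leads from the ring to the two products? The calculation finds a barrier in electronic energy above the minimum at the reactant end of the path at B3LYP-D3(BJ)/def2-SVP in the gas phase that comes to 18.9 kcal/mol. Beside it stands a barrier in electronic energy above the minimum at the reactant end of the path at ωB97M-V/def2-TZVP//B3LYP-D3(BJ)/def2-SVP in the gas phase that comes to 34.4 kcal/mol.

Where along the stretch does that pass stand? The transition state lies at 50% of the stretch of the path in which the bonds change, and judged by how far the bond changes have come, the transition state is central.

Beyond the transition state, how much still ties S3 to C9 and to C4? At 74% of the stretch of the path in which the bonds change the electronic energy at B3LYP-D3(BJ)/def2-SVP in the gas phase is 14.5 kcal/mol above the minimum at the reactant end of the path, with C9-S3 at 2.70 Å (bond order 0.11), C4-S3 at 2.44 Å (0.21).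

Do C9-S3 and C4-S3 break together, or one after the other? The place to look is the midpoint of each bond's change. C9-S3 reaches half of its change at 41% of the stretch of the path in which the bonds change, and C4-S3 reaches half of its change at 53% of that stretch.

Does the path stop at an intermediate on the way to sulfur dioxide and the diene? The path has a single stage.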